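What happens in this step, and how much does its barrier depend on the kind of calculation behind it?

Start with the groups on the reacting atoms, which can all be taken straight from the drawing: `C/[N:7]=[C:9](\C)[O:6][C:4](=O)c1ccc(Cl)cc1>>C[N:7]([C:9](C)=[O:6])[C:4](=O)c1ccc(Cl)cc1`.

As drawn, from left to right, this step is a Mumm rearrangement.

Take the left-hand molecule from its centre outward. C9 carries a methyl group and two heteroatoms: N7, joined to it by a double bond, and O6, joined to it by a single bond. N7 carries a methyl group of its own and has no other substituent beside C9. O6 is the bridge between C9 and C4. C4 is an acyl carbon: it holds a doubly bonded oxygen, which bears no label and takes no part in the change, and a benzene ring with a chlorine atom para to the point of attachment. The reactant is one neutral molecule with no formal charges, and the chlorobenzoyl group hangs on oxygen.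

The right-hand molecule is an isomer of it, with the same atoms joined differently. N7-C4 forms, and O6-C4 breaks. C9-O6 rises to a double bond, and C9-N7 drops to a single bond. What is new in the product is the link between the chlorobenzoyl group and nitrogen: N7 now bears three carbon groups, namely its methyl group, C4 and C9. C9 has become the carbonyl carbon of an acetyl group, with O6 as its oxygen.

The geometries come from B3LYP-D3(BJ)/def2-SVP; the barriers, electronic energies in the gas phase, count from the reactant at its lowest located minimum.

From B3LYP-D3(BJ)/def2-SVP to ωB97M-V/def2-TZVP this step's barrier goes from 21.3 kcal/mol to 22.1 kcal/mol: by +0.8 kcal/mol.

Among the 110 steps of its class computed alike the median move is +1.9 kcal/mol; between +0.8 kcal/mol and +2.7 kcal/mol lie eight of ten: this step lies at the lower edge of that span.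

For a next step of this class computed alike: add the class's median to the barrier at B3LYP-D3(BJ)/def2-SVP and allow for 1.1 kcal/mol: in eight of ten or more of these steps the sum lay that near the barrier at ωB97M-V/def2-TZVP.

This step's own sum, 23.2 kcal/mol, misses its barrier at ωB97M-V/def2-TZVP by 1.1 kcal/mol: within the allowance; with nothing added the two barriers lie 0.8 kcal/mol apart; this step is itself among the 110 steps counted.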